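`c1cc(/[N:8]=[CH:1]/[C:4]2=[C:9]([CH3:6])CCC2)ccn1>>c1cc([NH:8]/[CH:1]=[C:4]2/CCC[C:9]2=[CH2:6])ccn1`

`Fc1ccccc1/[N:8]=[CH:1]/[C:4]1=[C:9]([CH3:6])CCC1>>Fc1ccccc1[NH:8]/[CH:1]=[C:4]1/CCC[C:9]1=[CH2:6]`

Taken from left to right as drawn, the one reaction is a [1,5] sigmatropic shift of hydrogen from a methyl group, cis to the imine carbon and facing the lone pair of nitrogen, to the nitrogen of a 1-azadiene, giving a dienamine and so is the other.

Both reactions are built on a ring of five carbon atoms. On each left-hand side, the neighbouring ring atoms C4 and C9 share a double bond; C9 carries the methyl carbon C6, with H6 among its hydrogens, and C4 carries the imine carbon C1, which is doubly bonded to N8. The left-hand side of the 4-pyridyl member is the imine `[CH3:6][C:9]1=[C:4](/[CH:1]=[N:8]/c2ccncc2)CCC1`, and its right-hand side is the dienamine `[CH2:6]=[C:9]1CCC/[C:4]1=[CH:1]/[NH:8]c1ccncc1`. The left-hand side of the 2-fluorophenyl member is the imine `[CH3:6][C:9]1=[C:4](/[CH:1]=[N:8]/c2ccccc2F)CCC1`, and its right-hand side is the dienamine `[CH2:6]=[C:9]1CCC/[C:4]1=[CH:1]/[NH:8]c1ccccc1F`. On each right-hand side, N8-H6 is a new bond and C6-H6 is lost. C6-C9 and C4-C1 each rise to a double bond, whereas C9-C4 and C1-N8 each drop to a single bond. The one group that is changed is the substituent on N8, an atom whose bonds change, and it stands on N8 on both sides. In the 4-pyridyl member, this group is a pyridine ring, bound to N8 through the ring carbon para to the ring nitrogen. In the 2-fluorophenyl member, it is a benzene ring bound to N8 through one ring carbon, with the fluorine on the ortho ring carbon next to it.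

At neither level is a structure relaxed again: reactants and products stand as optimised at B3LYP-D3(BJ)/def2-SVP; the four reaction energies are electronic energies, computed for the gas phase; one definition serves both members: right-hand side less left-hand side, taken between the reactant and the product, each at its lowest located minimum; lower means further towards the negative; at 1.0 kcal/mol or less apart, two reaction energies are too close to call.

The reaction energies at B3LYP-D3(BJ)/def2-SVP are 1.4 kcal/mol (the 4-pyridyl member) and 3.7 kcal/mol (the 2-fluorophenyl member): the 4-pyridyl member is lower in reaction energy by 2.3 kcal/mol.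

At B3LYP-D3(BJ)/def2-TZVP the 4-pyridyl member shows a reaction energy of 1.8 kcal/mol, the 2-fluorophenyl member one of 4.8 kcal/mol, so that the 4-pyridyl member lies 3.0 kcal/mol lower.

On paper, the 2-fluorophenyl member's reaction forwards and the 4-pyridyl member's backwards add up to an exchange, whose energy is the 2-fluorophenyl member's reaction energy less the 4-pyridyl member's.

On going from B3LYP-D3(BJ)/def2-SVP to B3LYP-D3(BJ)/def2-TZVP the reaction energy of the 4-pyridyl member shifts by +0.4 kcal/mol, the one of the 2-fluorophenyl member by +1.1 kcal/mol; the difference between the two changes by 0.7 kcal/mol, from +2.3 kcal/mol to +3.0 kcal/mol.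

For this class the count runs over 57 pairs, which draw on 46 reactions: this change of level shifts a reaction energy by 0.3 kcal/mol and the difference within a pair by 0.2 kcal/mol, median sizes; in eight pairs out of ten the difference changes by at most 0.8 kcal/mol; for the 50 pairs that can be ranked at B3LYP-D3(BJ)/def2-SVP, the ranking at B3LYP-D3(BJ)/def2-TZVP is the same in 46, reversed in none and too close to call in 4; this pair was itself counted.

For one more pair from the class, no correction is applied: the difference at B3LYP-D3(BJ)/def2-SVP is taken over at B3LYP-D3(BJ)/def2-TZVP, and eight times out of ten that misses by 0.8 kcal/mol or less; the ranking is kept in 46 of 50 ranked pairs; single reaction energies are shifted more, but less than twice as much: 0.3 kcal/mol against 0.2 kcal/mol in the median; whether either level is right in itself, these counts do not say.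

Held against that rule, this pair's difference changes by 0.7 kcal/mol, within the rule's 0.8 kcal/mol; and the 4-pyridyl member keeps the lower reaction energy from B3LYP-D3(BJ)/def2-SVP to B3LYP-D3(BJ)/def2-TZVP.

How often such an estimate holds was counted on some computed cases of the class; for further cases it may hold less often.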